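Reading the groups straight off the drawing: `CC(C)(C)O[C:1](/[CH:4]=[CH:8]\[CH:7]=[CH:6]\C)=[C:9]=O>>CC(C)(C)O[C:1]1=[CH:4][CH:8]=[CH:7][C@@H:6](C)[C:9]1=O`. As drawn, from left to right, this step is a six-electron ring closure of a dienylketene to a cyclohexa-2,4-dienone.

In the reactant, C1 carries a tert-butoxy group through its oxygen and belongs to the ketene unit: it has a double bond to C9, and C9 has a double bond to its own oxygen. C9 bears nothing else, with no hydrogen on it. From C1 the chain runs on through C4, C8 and C7 to C6. C4, C8 and C7 each carry one hydrogen, and C6, at the end of the chain, carries one hydrogen and a methyl group. The six carbons C9, C1, C4, C8, C7 and C6 therefore make an open chain with three carbon-carbon double bonds in alternation: C9-C1, C4-C8 and C7-C6. As drawn, C1 and C7 stand cis across the C4-C8 double bond, and C8 and the methyl group stand trans across the C7-C6 double bond. The two ends of the chain are C9 and C6.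

One bond forms: C9-C6, joining the two ends. C9-C1 drops to a single bond, C4-C8 drops to a single bond, and C7-C6 drops to a single bond. C1-C4 rises to a double bond, and C8-C7 rises to a double bond. No bond breaks as drawn. The product has a new six-membered all-carbon ring. C9 is now a ring ketone carbon, and C6 is a saturated ring carbon bearing hydrogen and methyl, a stereocentre drawn in one configuration.

Counted from the reactant at its lowest located minimum: electronic energies, gas phase, geometries from B3LYP-D3(BJ)/def2-SVP throughout. Between B3LYP/def2-SVP and B3LYP-D3(BJ)/def2-SVP this step's barrier moves by -2.7 kcal/mol: from 8.0 kcal/mol to 5.3 kcal/mol. The 66 steps of its class computed alike show -1.8 kcal/mol in the median for that change, eight of ten between -3.5 kcal/mol and -1.3 kcal/mol: this step lies inside that span. What to allow for on a next step of this class computed alike: 1.7 kcal/mol around the barrier at B3LYP/def2-SVP with the class's median added, as in eight of ten or more of these steps. For this step too the sum came within the allowance: 6.2 kcal/mol, 0.9 kcal/mol from its barrier at B3LYP-D3(BJ)/def2-SVP; with nothing added the two barriers lie 2.7 kcal/mol apart; this step is one of the 66 steps counted.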